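Which bonds change in the step `CC[C@H]1[C@H](C)[C@@H:2]2[N:4]=[N:3][C@@:1]1(C)[N:9]=[N:5]2>>CC[C@H]1[C@H](C)[CH:2]=[N:4][N:3]=[C:1]1C.[N:5]#[N:9]`, and how high is its barrier?

Two bonds have to break, C1-N9 and N5-C2, and no new bond forms between atoms that start unbonded. The rest is a change of order among atoms already joined: C1-N3, C2-N4, N4-N3 and N9-N5.

The reactant is a cage with two bridgeheads, C1 and C2, joined by three bridges of two atoms each. C1 carries a methyl group and C2 a hydrogen. One bridge is N3 and N4, held by a double bond, with N3 on C1 and N4 on C2. The second is N9 and N5, also held by a double bond, with N9 on C1 and N5 on C2. The third is a pair of saturated carbons, one with an ethyl group and bonded to C1, the other with a methyl group and bonded to C2.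

Breaking C1-N9 and N5-C2 cuts the second bridge out at both ends, and it leaves as dinitrogen, `[N:5]#[N:9]`. Counting neighbours gives the rest. With C1-N9 gone, C1 has three neighbours, the methyl carbon, the bridge carbon and N3, so C1-N3 rises to a double bond. With N5-C2 gone, C2 has three neighbours too, the hydrogen, the bridge carbon and N4, so C2-N4 rises to a double bond. N3 and N4 now each carry a double bond to carbon, so N4-N3 drops to a single bond. N9 and N5 have no carbon neighbour left, so N9-N5 rises to a triple bond. What remains is `CC[C@@H]1[C:1](C)=[N:3][N:4]=[CH:2][C@H]1C`, a ring of six atoms: C1, N3, N4, C2 and the two bridge carbons. The carbon bridge stays intact and completes that ring.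

The structures give these bond changes; the height of the barrier takes a calculation. Energies are electronic, at B3LYP-D3(BJ)/def2-SVP; the barrier is counted from the minimum at the reactant end of the path; each number in a solvent rests on single points at the gas-phase geometries and is set against the gas phase; 0.5 kcal/mol or less counts as about the same. For this step the calculation finds a barrier of 10.2 kcal/mol in the gas phase. For acetonitrile, the conductor-like model leaves the barrier unchanged to the tenth of a kcal/mol; SMD raises it by 0.4 kcal/mol: both count as about the same as in the gas phase. For toluene, the conductor-like model raises the barrier by 0.1 kcal/mol; SMD raises it by 0.3 kcal/mol: both count as about the same as in the gas phase. Between the two solvents in the conductor-like model the barrier differs by 0.1 kcal/mol, which counts as about the same. Charges are IAO charges. The labelled atoms as drawn are the bridgeheads C1 and C2 and the four nitrogens N3, N4, N5 and N9; at them C1-N9 and N5-C2 break, C1-N3 and C2-N4 rise to double bonds, N9-N5 rises to a triple bond and N4-N3 drops to a single bond. Signs aside, the labelled atoms bear about as much charge at the transition state as at the reactant end of the path. Take 100 steps computed alike whose labelled atoms bear about as much charge, signs aside, at the transition state: acetonitrile in the conductor-like model lowers the barrier in 51 of them, leaves it about the same in 33 and raises it in 16; this step is among the 33 with about the same barrier; in SMD acetonitrile leaves this step's barrier about the same.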